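`C=C[C:7]#[N+:1][O-:2].CC[C:6](C)=[CH2:8]`

Five atoms carry all the change here: C7, N1 and O2 of `C=C[C:7]#[N+:1][O-:2]`, and C6 and C8 of `CC[C:6](C)=[CH2:8]`. At the saddle point these reacting atoms form a ring of five atoms. What can be read from the drawn structures alone? C7 bears a vinyl group and is triply bonded to N1, which holds a formal positive charge; O2 holds the negative one. In the alkene, C8 is the methylene end, while C6 bears a methyl and an ethyl group. In the product `C=C[C:7]1=[N:1][O:2][C@:6](C)(CC)[CH2:8]1` two bonds are new: C7-C8 forms and O2-C6 forms. C7-N1 drops to a double bond. C8-C6 drops to a single bond. C6 ends up with four different neighbours, so it becomes a stereocentre, and both formal charges are gone.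

So much for the drawing. How high is the barrier of this step, and what has to be fixed for that question to have an answer at all? A convention comes before any energy: the level is B3LYP-D3(BJ)/def2-SVP in the gas phase and the energies are given in electronic energy, unless something else is named; a barrier is counted from the separated molecules. The saddle point and the minima on both sides were optimised at that level only, and every other level named below is a single point on those structures.

A sceptic then asks a second thing. How far does the barrier of this one saddle point depend on the level at which the energy is taken? The shifts come before the barriers, each counted from the geometry's own level. With the basis set kept, set against B3LYP-D3(BJ)/def2-SVP, PBE0-D3(BJ)/def2-SVP//B3LYP-D3(BJ)/def2-SVP moves the barrier, counted from the separated molecules, by 0.8 kcal/mol, which counts as about the same, both in electronic energy in the gas phase. What does the next level do? There, set against B3LYP-D3(BJ)/def2-SVP, M06-2X/6-311+G(d,p)//B3LYP-D3(BJ)/def2-SVP raises the barrier, counted from the separated molecules, by 5.4 kcal/mol, both in electronic energy in the gas phase. And with the other basis set under the same name? In that case, set against B3LYP-D3(BJ)/def2-SVP, M06-2X/def2-TZVP//B3LYP-D3(BJ)/def2-SVP raises the barrier, counted from the separated molecules, by 7.6 kcal/mol, both in electronic energy in the gas phase. One level remains, and set against B3LYP-D3(BJ)/def2-SVP, ωB97M-V/def2-TZVP//B3LYP-D3(BJ)/def2-SVP raises the barrier, counted from the separated molecules, by 4.9 kcal/mol, both in electronic energy in the gas phase.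

Which numbers stand behind these shifts? The geometry's own level yields a 7.4 kcal/mol barrier in electronic energy above the separated molecules at B3LYP-D3(BJ)/def2-SVP in the gas phase. The single point that keeps the basis set has an 8.2 kcal/mol barrier in electronic energy above the separated molecules at PBE0-D3(BJ)/def2-SVP//B3LYP-D3(BJ)/def2-SVP in the gas phase. Next stands a 12.8 kcal/mol barrier in electronic energy above the separated molecules at M06-2X/6-311+G(d,p)//B3LYP-D3(BJ)/def2-SVP in the gas phase. Then comes a 15.0 kcal/mol barrier in electronic energy above the separated molecules at M06-2X/def2-TZVP//B3LYP-D3(BJ)/def2-SVP in the gas phase. The remaining single point comes out as a 12.4 kcal/mol barrier in electronic energy above the separated molecules at ωB97M-V/def2-TZVP//B3LYP-D3(BJ)/def2-SVP in the gas phase.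

What of the other side of the step, the energy of the ring once closed? The optimisation level itself has a -47.0 kcal/mol reaction energy in electronic energy between the separate, relaxed molecules of the two sides at B3LYP-D3(BJ)/def2-SVP in the gas phase. In the same order of levels, the calculation finds a -53.3 kcal/mol reaction energy in electronic energy between the separate, relaxed molecules of the two sides at PBE0-D3(BJ)/def2-SVP//B3LYP-D3(BJ)/def2-SVP in the gas phase. After it stands a -52.3 kcal/mol reaction energy in electronic energy between the separate, relaxed molecules of the two sides at M06-2X/6-311+G(d,p)//B3LYP-D3(BJ)/def2-SVP in the gas phase. The fourth entry is a -49.4 kcal/mol reaction energy in electronic energy between the separate, relaxed molecules of the two sides at M06-2X/def2-TZVP//B3LYP-D3(BJ)/def2-SVP in the gas phase. The series closes with a -53.5 kcal/mol reaction energy in electronic energy between the separate, relaxed molecules of the two sides at ωB97M-V/def2-TZVP//B3LYP-D3(BJ)/def2-SVP in the gas phase.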